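The problem is this. The reaction `N[N:9]1[N:4]([CH3:2])[CH2:1]1>>N/[N:9]=[N:4]\[CH2:1][CH3:2]` takes a three-membered ring of two nitrogens and one carbon to an open chain. What barrier and what reaction energy does the calculation give for this step? On the convention of the answer: the level is B3LYP-D3/TZVP in the gas phase and the energies are given in electronic energy, unless something else is named; a barrier is counted from the reactant as the data set optimised it on its own. The RGD1 data set reports no path followed from this saddle point at a DFT level; it assigned the saddle point to this reaction with a trained classifier; the energies, at B3LYP-D3/TZVP, are the set's own, and the bond orders and charges are ours, at B3LYP-D3(BJ)/def2-SVP on the set's geometries. The data set lists this step in the opposite direction: the side told here as the reactant is the one that it lists as the product, and the barrier told here is counted from the data set's own energies of the saddle point and of that side.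

The solution begins with the drawn structures. In the reactant `[CH3:2][N:4]1[CH2:1][N:9]1N`, the ring consists of C1, N4 and N9. N4 bears the methyl carbon C2, and N9 bears an amino group. In the product `[CH3:2][CH2:1]/[N:4]=[N:9]\N`, C2 is bonded to C1 as part of an ethyl group on N4, and N4 is joined to N9 by a double bond, with the amino group unchanged on N9. Setting the two pictures side by side, C1-N9 breaks, C2-N4 breaks, and C1-C2 forms. The drawn structures also show that N9-N4 rises to a double bond. The four reacting atoms C1, C2, N4 and N9 form a four-membered ring at the transition state.

The questions to decide are what such a saddle point costs and what the two breaking bonds look like there. The forecaster reasoned that a methyl group is a poor migrating group, and that it would have to carry its bonding pair through a bridging arrangement with no orbital help. It reasoned that a real ring bond would have to be severed in the same motion. The forecaster thought that the ring would make the cleavage of the ring bond somewhat cheaper, and that the amino group could support the emerging nitrogen-nitrogen double bond. The forecaster concluded that the electronic reorganisation would nevertheless be large and concentrated, so the barrier should lie above typical pericyclic values. For the geometry, the forecaster pictured both breaking bonds as stretched but not cleaved. It expected the bond to the methyl carbon to be the somewhat longer of the two, since the methyl group would have to bridge toward the ring carbon while leaning on its nitrogen.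

Turning to the cost, the calculation gives a 76.6 kcal/mol barrier in electronic energy at B3LYP-D3/TZVP in the gas phase (above the reactant as the data set optimised it on its own). On the height of the barrier: the blind forecast of 72.0 kcal/mol for the barrier in electronic energy at B3LYP-D3/TZVP in the gas phase (above the reactant as the data set optimised it on its own) came out 4.6 kcal/mol too low. For the balance between the two sides, the calculation gives a reaction energy of -38.3 kcal/mol in electronic energy at B3LYP-D3/TZVP in the gas phase (between the molecules of the two sides, each as the data set optimised it on its own). The way back has a reverse barrier of 114.9 kcal/mol in electronic energy at B3LYP-D3/TZVP in the gas phase (above the product as the data set optimised it on its own).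

Next comes the geometry of the saddle point, where the calculation gives 1.48 Å for C1-N9 and 2.12 Å for C2-N4 and 2.01 Å for C1-C2 at the transition state. On the ring bond: the forecast of 2.05 Å for C1-N9 came out 0.57 Å too long. On the bond to the methyl carbon: the forecast of 2.12 Å for C2-N4 came out exactly right, which counts as a hit.

What the distances leave open is the share of its change that each bond has made at the saddle point. For that question, bond orders are Wiberg bond orders in the IAO basis and charges are IAO charges, at B3LYP-D3(BJ)/def2-SVP on the data set's geometries. The two breaking bonds can be set against each other: the bond order of C1-N9 at the transition state, 0.87, is larger than that of C2-N4, 0.36. The new carbon-carbon contact has a bond order of 0.41 for C1-C2 at the transition state, and the nitrogen pair has a bond order of 1.25 for N9-N4. Expressed as shares of the change between reactant and product, C2-N4 has made 65% of its change in bond order, and C1-C2 has made 40% of its change in bond order. For the ring bond, C1-N9 has made 12% of its change in bond order. Over the whole set, on average the three forming and breaking bonds stand at 39% of their change in bond order, and this is an early transition state. These shares describe the one picture at the saddle point and nothing about a course in time.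

In short: a barrier of 76.6 kcal/mol in electronic energy at B3LYP-D3/TZVP in the gas phase (above the reactant as the data set optimised it on its own); a reaction energy of -38.3 kcal/mol in electronic energy at B3LYP-D3/TZVP in the gas phase (between the molecules of the two sides, each as the data set optimised it on its own).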